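As drawn in `CC(C)(C)C[S:5][O:7][CH2:6][C:8]#[C:1]C(F)(F)F>>CC(C)(C)C[S@@:5](=[O:7])[C:1](C(F)(F)F)=[C:8]=[CH2:6]`, a neopentyl group sits on sulfur S5 and a trifluoromethyl group on the alkyne carbon C1, and the methylene carbon C6 stands next to oxygen O7. The reactant is an open chain: S5 holds the neopentyl group and O7 by single bonds, O7 links S5 to C6, C6 is attached to C8, and C8 and C1 are the two carbons of the triple bond. C8 bears no group of its own, and C6 has two hydrogens. In the rearrangement, C1-S5 forms and C6-O7 breaks, within a ring of five atoms, S5, O7, C6, C8 and C1, at the transition state. In the product, O7-S5 rises to a double bond, C8-C6 rises to a double bond, and C1-C8, triple in the reactant, drops to a double bond. S5 is drawn as a stereocentre, and C1, C8 and C6 now make an allene whose C1 end bears S5 and whose C6 end is a methylene end. For this reaction's class there is a card (a summary in numbers, counted over reactions of one class), made from 35 reactions that we computed ourselves; as drawn, each is a [2,3]-sigmatropic rearrangement of a propargylic sulfenate to an allenyl sulfoxide; all of them start from a propargylic methanesulfenate with a group on the alkyne's end carbon or the carbon that bears oxygen, or a propargylic sulfenate with a group on the alkyne's end carbon and a CH2 group on sulfur. At ωB97M-V/def2-TZVP//B3LYP-D3(BJ)/def2-SVP in the gas phase, all energies are electronic; a barrier counts from the minimum at the reactant end of the path. On the card the middle eight tenths of the barriers run from 15.6 kcal/mol to 23.9 kcal/mol, around a median of 22.0 kcal/mol. How far the median of the others carries as an estimate, the members show: left out in turn and given it, they are missed by 1.9 kcal/mol on the mean; for 74% of them it lies within two kcal/mol. Left out in its turn, this reaction is given 22.1 kcal/mol. Computed for this reaction itself, the barrier is 15.7 kcal/mol. Of the card's barriers eight in ten fill a range, and this one lies at its lower edge, within 0.1 kcal/mol of that end. The estimate stands 6.4 kcal/mol too high, which is larger than the 1.9 kcal/mol that the card errs by on the mean. At the saddle point, C1-S5 measures 2.08 Å to 2.57 Å in eight of ten of the card's reactions, 2.31 Å by the card's estimate and 2.04 Å in the calculation; C6-O7 measures 1.77 Å to 1.97 Å in eight of ten of the card's reactions, 1.93 Å by the card's estimate and 1.76 Å in the calculation.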